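In this case the forecaster worked from structures alone. It saw the structures, the bonds that change, the level, the medium and what was asked. What it could not see was any result of the calculation: no energy, no length, no bond order, no charge.

The step as drawn is `Fc1c(F)c(F)c([N:2]=[N+:8]=[N-:5])c(F)c1F.c1coc([C:3]#[CH:7])n1>>Fc1c(F)c(F)c(-[n:2]2[n:8][n:5][cH:7][c:3]2-c2ncco2)c(F)c1F`. The step drawn here, read from left to right, is a 1,3-dipolar cycloaddition of an azide to an alkyne. Partner A is `[N-:5]=[N+:8]=[N:2]c1c(F)c(F)c(F)c(F)c1F`, which bears N2, N5 and N8, and partner B is `[CH:7]#[C:3]c1ncco1`, which bears C3 and C7. N2 bears the pentafluorophenyl ring, N8 is the central atom of the azide and N5 is its terminal atom. C3 carries the oxazole ring and C7 carries the terminal hydrogen. Two bonds form, N2-C3 and N5-C7. The product holds a five-membered ring of three nitrogen atoms and two carbon atoms, and the pentafluorophenyl and oxazole groups stand on adjacent atoms of that ring.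

The forecaster reasoned that the fluorinated ring would pull electron density out of the azide and make N5 the more electrophilic end. It reasoned that N5 would then lead the attack on C7, which it pictured as electron-rich, though that picture is probably mistaken, since an oxazole joined through its C=N carbon tends to leave the far alkyne carbon electron-poor. The forecaster expected N2-C3 to lag, since that contact would lie between two substituted centres. It concluded that N5-C7 would be the shorter of the two forming bonds at the transition state. The forecaster assumed that both would still be stretched well past their final lengths. It expected the adjacent placement of the two ring groups to add somewhat to the barrier above the complex of the two partners. It judged that the fluorinated azide and the moderately activated alkyne would keep that barrier in the ordinary range for uncatalysed ring closures of this sort. The forecaster concluded that the transition state would stand at a central point of the path.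

From here the account turns to the calculation, where the level is ωB97X-D/def2-TZVP//B3LYP-D3(BJ)/def2-SVP in the gas phase, the energies are given in electronic energy and a barrier is counted from the complex of the two partners, unless something else is named. The path runs in one stage. The calculation assigns the step a -65.9 kcal/mol reaction energy in electronic energy between the minima at the two ends of the path at ωB97X-D/def2-TZVP//B3LYP-D3(BJ)/def2-SVP in the gas phase. For the frontier orbitals, the gap from the HOMO of partner A to the LUMO of partner B at B3LYP-D3(BJ)/def2-SVP, 5.6 eV, is larger than the gap from the HOMO of partner B to the LUMO of partner A at B3LYP-D3(BJ)/def2-SVP, 5.0 eV. On the cost of shape, the electronic distortion energy of partner A at B3LYP-D3(BJ)/def2-SVP in the gas phase, 19.0 kcal/mol, is larger than that of partner B, 7.8 kcal/mol. Against this cost stands an electronic interaction energy of -17.7 kcal/mol between the two distorted partners at the transition state at B3LYP-D3(BJ)/def2-SVP in the gas phase. The first height to state is a 9.2 kcal/mol barrier in electronic energy above the separated molecules at B3LYP-D3(BJ)/def2-SVP in the gas phase. The climb from the complex comes to a 25.3 kcal/mol barrier in electronic energy above the complex of the two partners at ωB97X-D/def2-TZVP//B3LYP-D3(BJ)/def2-SVP in the gas phase. The blind forecast of 18.5 kcal/mol for the barrier in electronic energy above the complex of the two partners at ωB97X-D/def2-TZVP//B3LYP-D3(BJ)/def2-SVP in the gas phase came out 6.8 kcal/mol too low.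

The geometry of the saddle point comes next. The optimised structure has an N2-C3 distance of 2.28 Å at the transition state, against an N2-C3 distance of 1.37 Å at the product end of the path. The blind forecast of 2.30 Å for N2-C3 at the transition state came out 0.02 Å too long, which counts as a hit. At the terminal nitrogen, the computed structures have an N5-C7 distance of 2.07 Å, against an N5-C7 distance of 1.36 Å at the product end of the path. The blind forecast of 2.15 Å for N5-C7 at the transition state came out 0.08 Å too long, which counts as a hit.

How far have the bonds come at this point? Here by bond order is meant the Wiberg bond order in the IAO basis, by charge the IAO charge, at B3LYP-D3(BJ)/def2-SVP. The forming bonds appear as N2-C3 with a bond order of 0.22 at the transition state and N5-C7 with a bond order of 0.36. Within the frameworks of the two partners stand N8-N5 with a bond order of 2.12 and C3-C7 with a bond order of 2.47. Scaled to the whole path, N2-C3 stands at 18% of its change in bond order, and N5-C7 stands at 26% of its change in bond order. The two forming bonds have made 22% of their change in bond order on average. The blind forecast that the transition state would be central does not hold: the transition state is early.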